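`C[N+:4](C)([CH2:1][CH3:9])[CH-:7]c1ccco1`

Three bonds to track in this step: H9-C7 forms, H9-C9 breaks, C1-N4 breaks. The reaction as drawn: `C[N+:4](C)([CH2:1][CH3:9])[CH-:7]c1ccco1>>[CH2:9]=[CH2:1].C[N:4](C)[CH2:7]c1ccco1`.

Reading the reactant, `C[N+:4](C)([CH2:1][CH3:9])[CH-:7]c1ccco1`: N4 carries the formal positive charge and is bonded to four carbons, namely two methyl groups, C1 of the ethyl group, and C7. C7 carries the formal negative charge. It has one hydrogen and the furan ring on it, attached at the ring carbon next to the ring oxygen. C1 is bonded to N4 and to C9, and C9 is the methyl end of the ethyl group, with H9 among its hydrogens.

On the right of the arrow, C9-C1 rises to a double bond in ethene, `[CH2:9]=[CH2:1]`. N4 stays bonded to C7 and the two methyl groups in `C[N:4](C)[CH2:7]c1ccco1`, and C7 now carries the former H9 as well. H9 passes from C9 to C7 within the one molecule. The furan ring is drawn the same on both sides.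

As drawn, from left to right, this step is an alpha',beta elimination of a free ammonium ylide over five centres, the ylide carbon taking the beta hydrogen, giving an alkene and a tertiary amine.

Two things are open: where the saddle point lies on the way, and how the three bonds are timed against each other. For the bookkeeping, bond orders are Wiberg bond orders in the IAO basis and charges are IAO charges. The level is B3LYP-D3(BJ)/def2-SVP in the gas phase and the energies are given in electronic energy, unless something else is named; a barrier is counted from the minimum at the reactant end of the path.

The atoms to follow up the climb are H9, C7, C9, C1 and N4. At 25% of the stretch of the path in which the bonds change the electronic energy at B3LYP-D3(BJ)/def2-SVP in the gas phase is 8.6 kcal/mol above the minimum at the reactant end of the path, with H9-C7 at 2.09 Å (bond order 0.08), H9-C9 at 1.13 Å (0.86), C1-N4 at 1.88 Å (0.59).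

Where does the transition state lie? The transition state lies at 56% of the stretch of the path in which the bonds change. How far have the bonds come there? Judged by how far the bond changes have come at the transition state, 38% on average (under 40% early, over 60% late), the transition state is early; the per cent of the stretch says where it lies on the way, which is another measure. And how high is it? The calculation gives a barrier in electronic energy above the minimum at the reactant end of the path at B3LYP-D3(BJ)/def2-SVP in the gas phase that comes to 10.0 kcal/mol. Right beside it stands a barrier in electronic energy above the minimum at the reactant end of the path at ωB97M-V/def2-TZVP//B3LYP-D3(BJ)/def2-SVP in the gas phase that comes to 20.8 kcal/mol.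

Do the three bonds change together or one after the other? Along the path H9-C9 and H9-C7 change together, and along the path H9-C7 lags behind C1-N4. Which of them has come further at the saddle point? C1-N4 is further along than H9-C9 at the transition state, and at the transition state, H9-C9 and H9-C7 are about equally far along. Where does each bond pass the midpoint of its change? Bond by bond, C1-N4 reaches half of its change at 39% of the stretch of the path in which the bonds change; H9-C9 reaches half of its change at 63% of that stretch; H9-C7 reaches half of its change at 64% of that stretch. The path has a single stage.

Now the same labels once more on the far side of the saddle point: H9, C7, C9, C1 and N4. At 96% of the stretch of the path in which the bonds change the electronic energy at B3LYP-D3(BJ)/def2-SVP in the gas phase is 15.0 kcal/mol below the minimum at the reactant end of the path, with H9-C7 at 1.11 Å (bond order 0.88), H9-C9 at 2.11 Å (0.04), C1-N4 at 2.47 Å (0.07).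

At 96% of that stretch the path is not yet at its end: the energy there lies 13.7 kcal/mol above the minimum at the product end of the path. The calculation arrives at a reaction energy of -28.7 kcal/mol in electronic energy between the minima at the two ends of the path at B3LYP-D3(BJ)/def2-SVP in the gas phase.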